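Bonds to be made and broken, named by their atom labels, are read from the reaction as drawn: `[H]/[N:1]=[C:9](/O)[CH2:3][CH:2]=O>>O=[CH:2][C@@:9]1(O)[NH:1][CH2:3]1`. The steps of one class all share one pattern of changing bonds between the same elements; in this step a carbon-carbon bond forms, a carbon-nitrogen bond forms, a carbon-carbon bond breaks and a carbon-nitrogen double bond becomes a single bond; the members are steps that start from one molecule, taken from a public data set and computed anew. Membership goes by the changing bonds and by which of them share an atom, not by what else the molecule bears; the largest member has 10 non-hydrogen atoms.

C9-C2 and C3-N1 form, C3-C2 breaks, and C9-N1 drops to a single bond. The reactant, `[H]/[N:1]=[C:9](/O)[CH2:3][CH:2]=O`, is an open-chain imidic acid with an aldehyde group at its other end. N1 carries one hydrogen and is double-bonded to C9. C9 also bears a hydroxyl group and is joined to C3, a methylene carbon. C3 links C9 to C2, the aldehyde carbon, which bears one hydrogen and a doubly bonded oxygen. At the saddle point the reacting atoms form a ring of four atoms. What is new in the product, `O=[CH:2][C@:9]1(O)[CH2:3][NH:1]1`, is a three-membered ring of C9, N1 and C3, an aziridine. C9 is now a ring carbon bearing the hydroxyl group and the formyl group of C2, N1 is a ring nitrogen with one hydrogen, and C3 is a ring methylene. With four different neighbours, C9 is a stereocentre, and its configuration is the one drawn.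

Both barriers are electronic energies in the gas phase, counted from the minimum at the reactant end of the path, on geometries from B3LYP-D3(BJ)/def2-SVP. At M06-2X/def2-TZVP this step's barrier is 93.8 kcal/mol, at ωB97M-V/def2-TZVP 94.6 kcal/mol: a move by +0.8 kcal/mol. Its class, 101 steps computed alike, has a median of +0.7 kcal/mol for that change, with eight of ten from -1.2 kcal/mol to +2.2 kcal/mol: this step lies inside that span. Here the allowance outweighs the class's median move, +0.7 kcal/mol; what carries over to a next step computed alike is the barrier at M06-2X/def2-TZVP plus the class's median, with an allowance of 1.9 kcal/mol, as an estimate of the barrier at ωB97M-V/def2-TZVP: in the class itself that held for eight of ten or more of the steps. If nothing is added, this step's barrier at M06-2X/def2-TZVP is 0.8 kcal/mol off the one at ωB97M-V/def2-TZVP; adding the median gives 94.5 kcal/mol and leaves 0.1 kcal/mol: within the allowance. This step is one of the 101 steps counted.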